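Read the groups off the drawing: `c1(Cn2c3c([c:4]c4N(C[C@H](CCl)c4c3cn2)C(=O)OC(C)(C)C)OC[CH:9]=[CH2:6])ccccc1>>[C@H]1(c2c3cnn(c3c3[c:4](c2N(C1)C(OC(C)(C)C)=O)[CH2:6][CH:9]CO3)Cc1ccccc1)CCl`.

C4 is a ring carbon that carries neither hydrogen nor substituent in the reactant. One neighbour of C4 bears the ring nitrogen with its tert-butoxycarbonyl group. The other neighbour bears the ether oxygen of the allyl group. In that group a methylene sits on the oxygen, then comes C9, and C6 is the terminal methylene, doubly bonded to C9.

Which bonds change? C6-C4 is the one new bond, and no bond breaks. C6-C9 turns into a single bond, and in the product C9 carries the open valence.

The step is an attack of an aryl radical on an allyl group that closes a six-membered ring.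

What does the double bond look like before any of this? The calculation returns a C6-C9 separation of 1.32 Å at the path's start.

How far apart are C6 and C4 in the transition structure, and what has become of the double bond there? The computed structure has C6-C4 measuring 2.29 Å at the saddle point, beside C6-C9 of length 1.35 Å at the transition state.

And what do the two bonds look like in the product? The computed structure shows C6-C4 measuring 1.51 Å at the product end, beside C6-C9 at 1.48 Å at the product end.

How high is the barrier to this ring closure, and where does the step finish? For the energies we take the setting: gas-phase free energy (low modes treated after Grimme, 1 atm and 298 K), with barriers counted from the minimum at the start of the path. Both geometries and energies were produced by a neural network potential, OrbMol v2.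

For this closure the calculation arrives at a barrier that comes to 9.7 kcal/mol. The step comes out with a reaction energy that comes to -32.2 kcal/mol between the two end minima. The path was followed from one initial conformer. The potential was built to copy ωB97M-V in def2-TZVPD.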